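`[BH3-:3][NH3+:4].CC(C)[C:5](C1CC1)=[O:1]>>[BH2:3][NH2:4].CC(C)[C@@H:5](C1CC1)[OH:1]`

`[BH3-:3][NH3+:4].C1COC([C:5](C2CC2)=[O:1])O1>>[BH2:3][NH2:4].C1COC([C@@H:5](C2CC2)[OH:1])O1`

One class holds both reactions shown: taken from left to right as drawn, either one is a transfer of two hydrogens from an amine borane to a carbonyl group.

One group is changed between the two structures: the isopropyl member has an isopropyl group on C5 where the 1,3-dioxolan-2-yl member has a 1,3-dioxolan-2-yl group, a five-membered ring of three carbons and two oxygens, joined to C5 through the carbon that lies between those two oxygens. On the left-hand side of each reaction stand two separate molecules: the amine borane, with B3 bonded to N4, and a ketone, with C5 double-bonded to O1. On the right-hand side stand the boron-nitrogen compound and an alcohol. The right-hand side has two bonds that the left-hand side has not, H4-O1 and H3-C5. Two bonds are gone, H4-N4 and B3-H3. C5-O1 drops to a single bond. B3 and N4 carry formal charges on the left and none on the right. All of these changes are the same in both members. The changed group sits directly on C5, one of the atoms whose bonds change, on both sides of each reaction. It is one atom removed from O1, and on the right-hand side it shares C5 with the former H3 and O1.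

One definition serves both members: right-hand side less left-hand side, taken between the separate, relaxed molecules of the two sides; the level B3LYP-D3(BJ)/def2-SVP and electronic energy are common to the four reaction energies; which member has the lower, that is the more negative, reaction energy is said only for differences above 1.0 kcal/mol; structures are not part of the comparison: reactants and products are the gas-phase ones in both media.

The reaction energies in the gas phase are -14.4 kcal/mol (the isopropyl member) and -21.4 kcal/mol (the 1,3-dioxolan-2-yl member), so that the 1,3-dioxolan-2-yl member lies 7.0 kcal/mol lower.

The isopropyl member has a reaction energy of -3.0 kcal/mol in a conductor-like polarizable continuum model of acetonitrile, the 1,3-dioxolan-2-yl member one of -9.2 kcal/mol; the two differ by 6.2 kcal/mol, with the 1,3-dioxolan-2-yl member the lower.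

The 1,3-dioxolan-2-yl member's reaction energy less the isopropyl member's equals the energy of an exchange on paper, in which the 1,3-dioxolan-2-yl member's reaction runs forwards and the isopropyl member's backwards.

The step from the gas phase to the conductor-like model of acetonitrile changes the reaction energy of the isopropyl member by +11.4 kcal/mol and that of the 1,3-dioxolan-2-yl member by +12.2 kcal/mol: the difference goes from -7.0 kcal/mol to -6.2 kcal/mol, a change of 0.8 kcal/mol.

For 271 pairs from 249 reactions of the class, the median sizes are 10.4 kcal/mol for the shift of a reaction energy and 0.6 kcal/mol for the change of a difference; in eight pairs out of ten the change stays at 1.3 kcal/mol or less; ranking is possible in the gas phase for 198 pairs: in the conductor-like model of acetonitrile the ranking comes out the same in 183, opposite in 1, too close to call in 14; this pair is part of that count.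

Looking ahead to the next pair of this class, the difference in the gas phase serves as the estimate in the conductor-like model of acetonitrile, to within 1.3 kcal/mol eight times out of ten; the lower member stays the lower in 183 of 198 pairs that can be ranked; for a single reaction energy the median shift is 10.4 kcal/mol, two times the difference's 0.6 kcal/mol or more; whether the continuum model is right in itself, these counts do not say.

Carried over unchanged, this pair's difference would be off by 0.8 kcal/mol, within the 1.3 kcal/mol allowed; the 1,3-dioxolan-2-yl member stays the lower member, in the gas phase and in the conductor-like model of acetonitrile.

How often such an estimate holds was counted on some computed cases of the class; for further cases it may hold less often.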